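The aldehyde `CC(C)[CH:5]=[O:9]` carries an isopropyl group and a hydrogen on C5, the carbon of its carbonyl group, while O9, the other atom of that double bond, bears no substituent. The diene `[CH2:6]=[CH:8][CH:4]=[CH2:7]` has no substituent at all: C6 and C7 are methylene ends, and C8 and C4 each carry one hydrogen. The isopropyl group is therefore the only substituent on any of the six reacting atoms, and it stands directly on one of them. The whole change reads `[CH2:6]=[CH:8][CH:4]=[CH2:7].CC(C)[CH:5]=[O:9]>>CC(C)[C@H:5]1[CH2:6][CH:8]=[CH:4][CH2:7][O:9]1`. Two bonds form, C6-C5 and C7-O9, and the new bond C7-O9 closes the ring. C8-C4 rises to a double bond, while C6-C8, C4-C7 and C5-O9 each drop to a single bond. The product `CC(C)[C@H:5]1[CH2:6][CH:8]=[CH:4][CH2:7][O:9]1` is a ring of six atoms with one oxygen, and its isopropyl group stands on C5, next to O9.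

Both rival paths make these same bonds and arrive at this same product, and on each the reacting atoms form a ring of six atoms at the transition state. The two go by different names: one is the endo path, the other the exo path.

The forecaster reasoned that the isopropyl group would be what separates them. The forecaster reasoned that a saturated branched group would offer the inner diene carbons no unsaturated system. Its size should matter instead. The forecaster pictured it close to the hydrogens on C8 and C4 on the endo path, with open space around it on the exo path. Some attraction between its methyl groups and the diene should offset part of that repulsion on the endo path. The forecaster judged that the repulsion would win, since the diene would offer little surface for attraction. The forecaster expected that the exo path would have the lower barrier, and it guessed a definite gap between the two.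

Unless something else is named, an energy here is an electronic energy at ωB97M-V/def2-TZVP on geometries from B3LYP-D3(BJ)/def2-SVP in the gas phase, and a barrier is counted from the separated molecules. On the order of the two paths, the blind forecast that the exo path would have the lower barrier does not hold: the barrier in electronic energy above the separated molecules at ωB97M-V/def2-TZVP//B3LYP-D3(BJ)/def2-SVP in the gas phase on the exo path, 27.9 kcal/mol, is higher than that on the endo path, 26.6 kcal/mol. The blind forecast of 0.8 kcal/mol for the gap by which the exo path would lie below the other, both barriers taken in electronic energy above the separated molecules at ωB97M-V/def2-TZVP//B3LYP-D3(BJ)/def2-SVP in the gas phase, came out 2.1 kcal/mol too large.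

In the direct comparison, the barrier in electronic energy above the separated molecules at ωB97M-V/def2-TZVP//B3LYP-D3(BJ)/def2-SVP in the gas phase of the endo path lies 1.3 kcal/mol below that of the exo path. On these barriers, the endo path is favoured over the exo path, of the paths computed.

The next question is what the two saddle points look like, and the changing bonds need a measure for that. Bond orders are Wiberg bond orders in the IAO basis, at B3LYP-D3(BJ)/def2-SVP. As for the position along the path, the transition state is central in both paths. Now the two forming bonds, C6-C5 and C7-O9, and the change they have made. The two paths are about the same in the C6-C5 distance, the C7-O9 distance, the mean share of their change in bond order that the two forming bonds have made and the synchronicity, all at the transition state.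

Beyond the saddle points both paths reach the one product, and the reaction energy in electronic energy between the separate, relaxed molecules of the two sides at ωB97M-V/def2-TZVP//B3LYP-D3(BJ)/def2-SVP in the gas phase on the exo path, -26.7 kcal/mol, and that on the endo path, -26.7 kcal/mol, are about the same. One last pair of barriers completes the comparison: the barrier in electronic energy above the separated molecules at B3LYP-D3(BJ)/def2-SVP in the gas phase on the exo path, 22.8 kcal/mol, is higher than that on the endo path, 21.7 kcal/mol.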